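What has to be known before any barrier can be quoted? The structures, and what is attached to the atoms that react. The reaction as drawn is `O=C1CC[N+:7](=[CH2:9])[N-:6]1.c1csc([C:8]#[CH:1])c1>>O=C1CC[N:7]2[CH2:9][C:8](c3cccs3)=[CH:1][N:6]12`. On the left, C9 is a methylene end joined by a double bond to N7, and N7 carries the formal positive charge. N7 is bonded directly to N6, which carries the formal negative charge and has the ring carbonyl group as its neighbour. Both nitrogens belong to a five-membered ring. In the partner, C8 bears the thiophene ring, while C1 is the terminal carbon of the triple bond and bears a hydrogen. The step drawn here, read from left to right, is a 1,3-dipolar cycloaddition of an azomethine imine to an alkyne. The drawing demands two new bonds: C9-C8 forms and N6-C1 forms. A second five-membered ring closes through N7, C9, C8, C1 and N6, C9-N7 drops to a single bond, and C1-C8 drops from a triple to a double bond.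

The drawing stops there, and three questions stay open. How high is the barrier? Does that figure stay the same when the level changes on the very same structures? And where does the step end?

A barrier is a number only once its terms are fixed. The energies here use the setting, unless another is named: electronic energy, ωB97M-V/def2-TZVP//B3LYP-D3(BJ)/def2-SVP, the gas phase, with a barrier measured from the separated molecules. On those terms, the calculation arrives at a barrier that comes to 9.9 kcal/mol in electronic energy above the separated molecules at ωB97M-V/def2-TZVP//B3LYP-D3(BJ)/def2-SVP in the gas phase.

Is that figure a property of the saddle point alone? A sceptic recomputes the energy on identical geometries and compares. Level after level on the same structures (the saddle point and the minima on both sides, from B3LYP-D3(BJ)/def2-SVP), the barrier in electronic energy above the separated molecules in the gas phase reads 5.6 kcal/mol at B3LYP-D3(BJ)/def2-SVP, 13.3 kcal/mol at B3LYP/6-31G(d), 10.1 kcal/mol at B3LYP-D3(BJ)/def2-TZVP and 9.9 kcal/mol at ωB97M-V/def2-TZVP. Each reading now needs a reference, and the obvious one is the level that produced the geometries. Two comparisons with that reference can be stated. In the first, going from B3LYP-D3(BJ)/def2-SVP to B3LYP/6-31G(d)//B3LYP-D3(BJ)/def2-SVP, in electronic energy in the gas phase, raises the barrier, counted from the separated molecules, by 7.7 kcal/mol. In the second, going from B3LYP-D3(BJ)/def2-SVP to B3LYP-D3(BJ)/def2-TZVP//B3LYP-D3(BJ)/def2-SVP, in electronic energy in the gas phase, raises the barrier, counted from the separated molecules, by 4.5 kcal/mol.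

That leaves the last question: what does the step deliver in energy? The path shows a reaction energy that comes to -53.0 kcal/mol in electronic energy between the minima at the two ends of the path at B3LYP-D3(BJ)/def2-SVP in the gas phase. It also shows a reaction energy that comes to -52.0 kcal/mol in electronic energy between the minima at the two ends of the path at ωB97M-V/def2-TZVP//B3LYP-D3(BJ)/def2-SVP in the gas phase.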